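Bonds to make and break in `c1coc([C:5]2=[CH:11][CH2:12][CH2:7][CH:1]=[CH:8]2)c1.N#C/[CH:9]=[CH:4]/C#N>>c1coc(-[c:5]2[cH:8][cH:1][cH:7][cH:12][cH:11]2)c1.N#C[CH2:9][CH2:4]C#N`: H12-C9 and H7-C4 form, H12-C12 and C7-H7 break. As drawn, from left to right, this step is a transfer of two hydrogens from a dihydroarene to an alkene, drawn as one step.

Notes on the dihydroarene, `[CH:1]1=[CH:8][C:5](c2ccco2)=[CH:11][CH2:12][CH2:7]1`: it's a six-membered carbon ring, and the ring atoms run C5, C11, C12, C7, C1, C8 and back to C5. Its two double bonds are C5-C11 and C1-C8. C12 and C7 are neighbouring methylene carbons, each with two hydrogens: H12 and an unlabelled one on C12, H7 and an unlabelled one on C7. C11, C1 and C8 carry one hydrogen each. C5 carries no hydrogen; its substituent is a furan ring, attached through the furan carbon next to the oxygen. Nothing changes inside the furan ring.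

The alkene is `N#C/[CH:9]=[CH:4]/C#N`, with C9 and C4 joined by the double bond. Each of these two carbons bears one hydrogen and one cyano group, and the cyano groups stand trans as drawn.

Now the changes. H12 goes from C12 to C9, and H7 goes from C7 to C4. C9-C4 drops to a single bond. In the six-membered ring, C12-C7, C12-C11, C7-C1 and C5-C8 gain double-bond character, while C1-C8 and C5-C11 give up double-bond character. What's new on the right: a benzene ring in `[cH:7]1[cH:1][cH:8][c:5](-c2ccco2)[cH:11][cH:12]1`, with the furan ring still on C5 and one hydrogen each on C12 and C7, and `N#C[CH2:9][CH2:4]C#N`, where C9 and C4 are methylene carbons, each with its cyano group and two hydrogens.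

Geometries from B3LYP-D3(BJ)/def2-SVP; on them electronic energies in the gas phase, barriers from the separated molecules. Between B3LYP/def2-SVP and B3LYP-D3(BJ)/def2-SVP this step's barrier moves by -7.7 kcal/mol: from 25.8 kcal/mol to 18.1 kcal/mol. That move has a median of -8.2 kcal/mol in its class (32 steps computed alike) and runs from -10.6 kcal/mol to -5.3 kcal/mol in eight of ten: this step lies inside that span. What to allow for on a next step of this class computed alike: 2.9 kcal/mol around the barrier at B3LYP/def2-SVP with the class's median added, as in eight of ten or more of these steps. For this step too the sum came within the allowance: 17.6 kcal/mol, 0.5 kcal/mol from its barrier at B3LYP-D3(BJ)/def2-SVP; taken as it is, the barrier at B3LYP/def2-SVP misses that at B3LYP-D3(BJ)/def2-SVP by 7.7 kcal/mol; this step is itself among the 32 steps counted. On the same geometries the more reliable ωB97M-V/def2-TZVP gives this step a barrier of 29.7 kcal/mol.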